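Notes to self on what "the barrier" means for this cycloaddition, `[CH2:1]=[N+:8]=[N-:5].COC(=O)[C:4]1=[CH:6]C(=O)C=CC1=O>>COC(=O)[C@@:4]12C(=O)C=CC(=O)[C@@H:6]1[CH2:1][N:8]=[N:5]2`.

Start with the drawn structures. The dipole `[CH2:1]=[N+:8]=[N-:5]` has a methylene end, C1, a central nitrogen N8 with the formal positive charge, and a terminal nitrogen N5 with the formal negative charge. The partner `COC(=O)[C:4]1=[CH:6]C(=O)C=CC1=O` is a six-membered ring with two ring carbonyl groups. Its reacting double bond joins C4 and C6. C4 bears the methyl ester group and sits next to one ring carbonyl. C6 bears a hydrogen and sits next to the other ring carbonyl. C1-C6 forms and N5-C4 forms, and C6-C4 and C1-N8 each drop to a single bond. The reacting atoms make a ring of five atoms at the transition state, and the product is `COC(=O)[C@]12N=NC[C@H]1C(=O)C=CC2=O`.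

The forecaster reasoned that the two ring carbonyls and the ester should make the double bond a strong acceptor for the dipole. It reasoned that this should bring the barrier well below that of a simple alkene. For the reaction energy, the forecaster argued that trading two pi bonds for two sigma bonds should release a lot of energy. It thought that lost conjugation and the new quaternary carbon at C4 would take some of that back.

Convention before any energy: the level is ωB97M-V/def2-TZVP//B3LYP-D3(BJ)/def2-SVP in the gas phase and the energies are given in electronic energy, unless something else is named; a barrier is counted from the separated molecules. On that footing the saddle point has a barrier in electronic energy above the separated molecules at ωB97M-V/def2-TZVP//B3LYP-D3(BJ)/def2-SVP in the gas phase that comes to 2.3 kcal/mol. The blind forecast of 9.0 kcal/mol for the barrier in electronic energy above the separated molecules at ωB97M-V/def2-TZVP//B3LYP-D3(BJ)/def2-SVP in the gas phase was 6.7 kcal/mol too high. The product side comes with a reaction energy of -33.5 kcal/mol in electronic energy between the separate, relaxed molecules of the two sides at ωB97M-V/def2-TZVP//B3LYP-D3(BJ)/def2-SVP in the gas phase. About that energy, the blind forecast of -30.0 kcal/mol for the reaction energy in electronic energy between the separate, relaxed molecules of the two sides at ωB97M-V/def2-TZVP//B3LYP-D3(BJ)/def2-SVP in the gas phase was 3.5 kcal/mol too high.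

Now the kinds of energy. With vibrations at their zero point, going from electronic energy to electronic energy with zero-point energy at B3LYP-D3(BJ)/def2-SVP in the gas phase raises the barrier, counted from the separated molecules, by 1.9 kcal/mol. The enthalpy version is a barrier in enthalpy above the separated molecules at ωB97M-V/def2-TZVP//B3LYP-D3(BJ)/def2-SVP in the gas phase that comes to 3.4 kcal/mol. The free energy version is a barrier in free energy (harmonic, 1 atm) above the separated molecules at ωB97M-V/def2-TZVP//B3LYP-D3(BJ)/def2-SVP in the gas phase that comes to 16.1 kcal/mol. Treating the low modes differently, I get a barrier in free energy (low modes after Grimme, 1 atm) above the separated molecules at ωB97M-V/def2-TZVP//B3LYP-D3(BJ)/def2-SVP in the gas phase that comes to 16.4 kcal/mol. The standard state of a free energy for dissolved species is a fixed reference concentration of every species, in place of the reference pressure of a gas. Quoted that way, the same saddle point has a barrier in free energy (harmonic, 1 M) above the separated molecules at ωB97M-V/def2-TZVP//B3LYP-D3(BJ)/def2-SVP in the gas phase that comes to 14.2 kcal/mol, and with the other treatment of low modes a barrier in free energy (low modes after Grimme, 1 M) above the separated molecules at ωB97M-V/def2-TZVP//B3LYP-D3(BJ)/def2-SVP in the gas phase that comes to 14.5 kcal/mol.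

Then the level of theory, same geometries throughout: keeping the structures of the saddle point and of the minima on both sides as B3LYP-D3(BJ)/def2-SVP gave them, the barrier in electronic energy above the separated molecules in the gas phase is -0.9 kcal/mol at B3LYP-D3(BJ)/def2-SVP, 1.7 kcal/mol at B3LYP-D3(BJ)/def2-TZVP, 0.3 kcal/mol at M06-2X/6-311+G(d,p), -0.3 kcal/mol at M06-2X/6-31G(d) and 2.3 kcal/mol at ωB97M-V/def2-TZVP. Against the geometry's own level, going from B3LYP-D3(BJ)/def2-SVP to B3LYP-D3(BJ)/def2-TZVP//B3LYP-D3(BJ)/def2-SVP, in electronic energy in the gas phase, raises the barrier, counted from the separated molecules, by 2.5 kcal/mol. For one of the other functional's two basis sets, going from B3LYP-D3(BJ)/def2-SVP to M06-2X/6-311+G(d,p)//B3LYP-D3(BJ)/def2-SVP, in electronic energy in the gas phase, raises the barrier, counted from the separated molecules, by 1.2 kcal/mol. For the remaining one, going from B3LYP-D3(BJ)/def2-SVP to M06-2X/6-31G(d)//B3LYP-D3(BJ)/def2-SVP, in electronic energy in the gas phase, moves the barrier, counted from the separated molecules, by 0.5 kcal/mol, which counts as about the same.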